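Exam question: in the step `CC(=O)[CH:6]=[N+:3]=[N-:2].C[C:1](C)=[N:8]C(F)(F)F>>CC(=O)[C@@H:6]1[N:3]=[N:2][N:8](C(F)(F)F)[C:1]1(C)C`, which bonds change between which atoms, and how far does the barrier of this step depend on the calculation behind it?

In the diazo compound `CC(=O)[CH:6]=[N+:3]=[N-:2]` an acetyl group and one hydrogen sit on C6, the carbon end of the diazo unit. In the imine `C[C:1](C)=[N:8]C(F)(F)F` two methyl groups sit on C1 and a trifluoromethyl group sits on N8. The step drawn here, read from left to right, is a 1,3-dipolar cycloaddition of a diazo compound to an imine.

The diazo unit is the chain C6, N3, N2. As drawn, C6 and N3 share a double bond, N3 and N2 share a double bond, N3 carries the formal positive charge and N2 the formal negative charge. C1 and N8 share the double bond of the imine. The two ends of the diazo unit meet the two ends of that double bond: C6 joins C1, and N2 joins N8.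

Two bonds form, C6-C1 and N2-N8. C6-N3 drops to a single bond, and C1-N8 drops to a single bond. N3-N2 is drawn as a double bond on both sides of the arrow. At the saddle point the reacting atoms form a ring of five atoms, and the acetyl carbonyl group there is s-trans to the C6-N3 bond.

The product `CC(=O)[C@@H:6]1[N:3]=[N:2][N:8](C(F)(F)F)[C:1]1(C)C` is a neutral five-membered ring with three nitrogen atoms in a row. C6 now bears the acetyl group and its hydrogen and is a stereocentre as drawn, C1 bears the two methyl groups, N8 bears the trifluoromethyl group, and N3 and N2 carry no substituent.

The geometries come from B3LYP-D3(BJ)/def2-SVP; the barriers, electronic energies in the gas phase, count from the separated molecules. At M06-2X/def2-TZVP this step's barrier is 22.2 kcal/mol, at ωB97M-V/def2-TZVP 20.1 kcal/mol: a move by -2.1 kcal/mol. Among the 46 steps of its class computed alike the median move is -1.7 kcal/mol; between -2.4 kcal/mol and -0.9 kcal/mol lie eight of ten: this step lies inside that span. In eight of ten or more of these steps the class's median, added to the barrier at M06-2X/def2-TZVP, gave the barrier at ωB97M-V/def2-TZVP to within 0.8 kcal/mol: on a next step of the class computed alike allow for that much. This step's own sum, 20.5 kcal/mol, misses its barrier at ωB97M-V/def2-TZVP by 0.4 kcal/mol: within the allowance; without the median added the miss is 2.1 kcal/mol; this step is one of the 46 steps counted.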